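`[RhH2+:3]<-1<-2(<-[OH]C)(<-[CH2:5]=[CH:2]1CN1CCN([C@H](C3=NCCN3)C1)CC=C)<-[P:6](C(C)C)(CC[P:1]2(C(C)C)C(C)C)C(C)C`

Whichever side of this step you look at, the piperazine ring, its imidazoline and its allyl arm sit unchanged, and P1 and P6 stay on the metal.

`[RhH2+:3]<-1<-2(<-[OH]C)(<-[CH2:5]=[CH:2]1CN1CCN([C@H](C3=NCCN3)C1)CC=C)<-[P:6](C(C)C)(CC[P:1]2(C(C)C)C(C)C)C(C)C>>[RhH+:3]<-1(<-[OH]C)([C@@H:2](CN2CCN([C@H](C3=NCCN3)C2)CC=C)[CH3:5])<-[P:6](C(C)C)(CC[P:1]1(C(C)C)C(C)C)C(C)C`

What happens here is a hydride shift from a cationic rhodium dihydride to the end carbon of a bound alkene. In the starting complex Rh3 carries bis(diisopropylphosphino)ethane and methanol, and it also carries H3, a second hydride and the alkene C2-C5 held side-on. The alkene starts lined up with the bond from Rh3 to H3, so no turn is in the barrier. The complex is a singly charged cation, taken without a counterion. OrbMol v2 (a neural network potential) provided the energies and geometries.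

A blind forecast came first; it saw the structures, the kind of step and a remark on the starting form, and no number. The forecaster took the metal for an electron-poor centre under a compact, strongly donating chelate, with methanol a weak ligand and the alkene only weakly held, and judged that H3 had just a short slide onto C5 while the metal kept its grip on C2. It reasoned that putting hydrogen on the end carbon left the metal on the substituted carbon, near the isopropyl groups, at the cost of a little strain. The amine-bearing methylene beside C2 seemed likely to polarise the alkene only mildly, and the distant rings and allyl group looked like spectators. The forecaster judged the step clearly downhill, with new bonds from metal to carbon and from carbon to hydrogen replacing a weak alkene hold and a bond from metal to hydrogen. That pointed to an early saddle point, a low barrier and a hydrogen still largely on the metal at the top.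

Now for what the calculation found. C5-H3 forms while Rh3-H3 and Rh3-C5 turn into an agostic contact. Though it is not drawn, at the end H3 and C5 are still held by Rh3, an agostic contact. In the second minimum C5-H3 reads 1.19 Å, and in the first minimum Rh3-C5 is 2.29 Å, at the transition state 2.24 Å, in the second minimum 2.32 Å. Follow the hydrogen next. At the transition state Rh3-H3 stands at 1.62 Å; it is 1.58 Å in the first minimum and 1.85 Å in the second minimum. The guess of 1.66 Å for Rh3-H3 at the saddle was 0.04 Å too long. The saddle-point length of C5-H3 is left out, as the method fixes it less well. Then look at the carbon chain. At the saddle point C2-C5 reads 1.42 Å; it is 1.37 Å in the first minimum and 1.49 Å in the second minimum, and Rh3-C2 runs from 2.15 Å at the saddle point to 2.07 Å in the second minimum. The chelate comes last. Rh3-P6 passes from 2.40 Å in the first minimum to 2.35 Å in the transition state and to 2.26 Å in the second minimum, while in the first minimum Rh3-P1 is 2.27 Å, at the transition state 2.32 Å, in the second minimum 2.38 Å. Forms with the ligands rearranged were not computed.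

Now the energies. OrbMol v2 imitates ωB97M-V/def2-TZVPD; a small network taught at that level on similar steps corrected the electronic energies. Electronic energies include no zero-point energy, while a hydrogen moves in this step. Barriers start from the starting form, as gas-phase electronic energy. The calculation gives this step a 4.8 kcal/mol barrier. The barrier is that of a single starting conformer. The guess for the barrier, 6.0 kcal/mol, turned out 1.2 kcal/mol too high. The end lies at -0.2 kcal/mol against the start, which counts as level. At this level of theory, that is higher than the forecaster's guess of a clearly downhill step.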